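`[N-:8]=[N+:6]=[O:5].C[C:4]#[C:7]C1OCCO1`

Two bonds have to be made in this step, O5-C7 and N8-C4, and the reaction as drawn is `[N-:8]=[N+:6]=[O:5].C[C:4]#[C:7]C1OCCO1>>C[c:4]1[n:8][n:6][o:5][c:7]1C1OCCO1`.

The step drawn here, read from left to right, is a 1,3-dipolar cycloaddition of nitrous oxide to an alkyne.

Start with the small partner, `[N-:8]=[N+:6]=[O:5]`. It is a chain of three atoms, N8, N6 and O5, with a formal negative charge on N8 and a formal positive charge on N6. O5 is joined to N6 and N6 is joined to N8, and both links are drawn double. The other partner, `C[C:4]#[C:7]C1OCCO1`, carries a triple bond between C4 and C7. C4 bears a methyl group. C7 bears a five-membered ring with two oxygen atoms in it, attached through the ring carbon that stands between those two oxygens.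

The two ends of the chain have to reach the two ends of the triple bond. O5 goes to C7, the carbon with the ring, and N8 goes to C4, the carbon with the methyl group. N6 takes on no new partner: it stays bonded to O5 and N8 and ends up between them. C4 and C7 stay bonded to each other, and each gains one new neighbour. The drawing marks no bond as broken outright: O5-N6, N6-N8 and C7-C4 remain as links and end up inside the new ring.

The product, `C[c:4]1[n:8][n:6][o:5][c:7]1C1OCCO1`, holds a new five-membered ring with two carbons, two nitrogens and one oxygen. Going round it, one meets C4, N8, N6, O5 and C7. The methyl group and the ring with the two oxygens come through as drawn.

Now to the path. Here energies are given in electronic energy at B3LYP-D3(BJ)/def2-SVP in the gas phase, unless something else is named, and a barrier is counted from the complex of the two partners. Also, by bond order is meant the Wiberg bond order in the IAO basis, by charge the IAO charge.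

The atoms to watch are the pair O5 and C7 and the pair N8 and C4, the ends that have to meet. 26% of the way along the stretch of the path in which the bonds change the electronic energy at B3LYP-D3(BJ)/def2-SVP in the gas phase lies 27.3 kcal/mol above the complex of the two partners; O5-C7 measures 2.20 Å (bond order 0.21), N8-C4 measures 2.13 Å (0.28).

Where does the transition state lie? The transition state comes at 32% of the stretch of the path in which the bonds change.

How high is the climb to it? The calculation puts it at a 27.9 kcal/mol barrier at B3LYP-D3(BJ)/def2-SVP in the gas phase, in electronic energy, above the complex of the two partners. Beside that stands a 31.7 kcal/mol barrier at ωB97M-V/def2-TZVP//B3LYP-D3(BJ)/def2-SVP in the gas phase, in electronic energy, above the complex of the two partners.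

Is this transition state early or late? Early or late is judged here by the bond orders: on average the two forming bonds have come 26% of their way at the transition state (early under 40%, late over 60%), which makes it early; the place on the way, in per cent of the stretch, is a second measure. Along the path the bonds change in one stage.

Now back to O5-C7 and N8-C4, on the other side of the top. 95% of the way along the stretch of the path in which the bonds change the electronic energy at B3LYP-D3(BJ)/def2-SVP in the gas phase lies 26.6 kcal/mol below the complex of the two partners; O5-C7 measures 1.46 Å (bond order 1.03), N8-C4 measures 1.43 Å (1.16).

The path goes on beyond the point at 95% of that stretch: the energy there is still 14.4 kcal/mol above the minimum at the product end of the path. The step as a whole comes to a -41.0 kcal/mol reaction energy at B3LYP-D3(BJ)/def2-SVP in the gas phase, in electronic energy, between the minima at the two ends of the path.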